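Which atoms make up the ring in which the bonds change? A careful reader wants the structures on the page ahead of any claim about them: `CC(=O)[C:3]#[N+:6][N-:5]C.C[C:7]#[C:1]C(F)F>>CC(=O)[c:3]1[n:6][n:5](C)[c:7](C)[c:1]1C(F)F`. At the saddle point the reacting atoms form a ring of five atoms: C3, N6, N5, C7 and C1. The step drawn here, read from left to right, is a 1,3-dipolar cycloaddition of a nitrile imine to an alkyne.

Read the left side with care. In the nitrile imine, C3 carries the acetyl group and is bonded to N6, which bears the formal positive charge. N5 bears the formal negative charge and a methyl group. In the alkyne, a triple bond joins C7, which carries a methyl group, to C1, which carries the difluoromethyl group. On the right, C3-C1 forms and N5-C7 forms. These two new bonds close the ring of the product, drawn with five atoms.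

What has to be known next? First, where the structures come from. The saddle point and the minima on both sides were optimised at B3LYP-D3(BJ)/def2-SVP, and every other level is a single point on those geometries. For the energies, here the level is B3LYP-D3(BJ)/def2-SVP in the gas phase, energies are told in electronic energy and a barrier is measured from the complex of the two partners, save where something else is named.

How high is the saddle point at the level of its own geometry? The calculation gives a 12.1 kcal/mol barrier above the complex of the two partners, in electronic energy at B3LYP-D3(BJ)/def2-SVP in the gas phase. One number at one level settles nothing for a sceptic, so what does a single point give with the dispersion term left out? That single point comes to a 13.7 kcal/mol barrier above the complex of the two partners, in electronic energy at B3LYP/def2-SVP//B3LYP-D3(BJ)/def2-SVP in the gas phase. And at a level that differs in both functional and basis set? This second single point yields a 13.3 kcal/mol barrier above the complex of the two partners, in electronic energy at ωB97M-V/def2-TZVP//B3LYP-D3(BJ)/def2-SVP in the gas phase.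

So much for the saddle point. What lies between the minima at the two ends of the path? The level of the geometries has a -107.1 kcal/mol reaction energy between the minima at the two ends of the path, in electronic energy at B3LYP-D3(BJ)/def2-SVP in the gas phase. The first single point has a -104.3 kcal/mol reaction energy between the minima at the two ends of the path, in electronic energy at B3LYP/def2-SVP//B3LYP-D3(BJ)/def2-SVP in the gas phase. The second has a -111.8 kcal/mol reaction energy between the minima at the two ends of the path, in electronic energy at ωB97M-V/def2-TZVP//B3LYP-D3(BJ)/def2-SVP in the gas phase.

One question remains: how large is each shift in the barrier, counted against the geometry's own level? At B3LYP-D3(BJ)/def2-SVP, in electronic energy, the D3(BJ) dispersion term lowers the barrier, counted from the complex of the two partners, by 1.6 kcal/mol. And the remaining level? Set against B3LYP-D3(BJ)/def2-SVP, ωB97M-V/def2-TZVP//B3LYP-D3(BJ)/def2-SVP raises the barrier, counted from the complex of the two partners, by 1.2 kcal/mol; both barriers are in electronic energy in the gas phase.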